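Question: how high is the barrier for the cleavage of `C[CH:6]1[CH2:7][C:2](=O)[NH:4]1` into `[H]/N=C/C` and `C=C=O`, and how does the number depend on the level at which it is evaluated?

Two bonds have to go: C6-C7 breaks and N4-C2 breaks. No bond between the fragments is made. The labelled equation `C[CH:6]1[NH:4][C:2](=O)[CH2:7]1>>[H]/[N:4]=[CH:6]/C.O=[C:2]=[CH2:7]` displays the bookkeeping. The starting molecule is a ring of four atoms, N4, C2, C7 and C6, with a carbonyl oxygen on C2 and a methyl group on C6. The two bonds that are cut lie opposite each other in this ring, so the ring falls into two pieces of two ring atoms each. The two ring bonds that stay are C6-N4 and C7-C2. In the imine fragment C6-N4 rises to a double bond. In the ketene fragment C7-C2 rises to a double bond, while C2 keeps its oxygen. At the saddle point the reacting atoms form a ring of four atoms, N4, C2, C7 and C6 again.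

The saddle point and the minima on both sides of it were optimised at B3LYP-D3(BJ)/def2-SVP; every other level is a single point on those structures. What is open, then, is this. How high is the barrier at the level of the optimisation? What do the two other levels give for it? What does the dispersion term contribute? What is the energy balance between the two ends of the path?

A convention for the energies is needed at this point: what follows is electronic energy at B3LYP-D3(BJ)/def2-SVP in the gas phase wherever nothing else is named, with each barrier counted from the minimum at the reactant end of the path.

For the barriers, with the saddle point and the minima on both sides kept as optimised at B3LYP-D3(BJ)/def2-SVP, the barrier in electronic energy above the minimum at the reactant end of the path in the gas phase comes to 66.6 kcal/mol at B3LYP-D3(BJ)/def2-SVP, 67.2 kcal/mol at B3LYP/def2-SVP and 69.1 kcal/mol at ωB97M-V/def2-TZVP.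

Now the energy balance, level by level. At the geometry's own level the cleavage comes with a reaction energy of 32.8 kcal/mol in electronic energy between the minima at the two ends of the path at B3LYP-D3(BJ)/def2-SVP in the gas phase. With the dispersion term left out, the calculation gives a reaction energy of 31.4 kcal/mol in electronic energy between the minima at the two ends of the path at B3LYP/def2-SVP//B3LYP-D3(BJ)/def2-SVP in the gas phase. The third level yields a reaction energy of 31.4 kcal/mol in electronic energy between the minima at the two ends of the path at ωB97M-V/def2-TZVP//B3LYP-D3(BJ)/def2-SVP in the gas phase.

Then the shifts of the barrier against the geometry's own level, in the same order. As for dispersion, at B3LYP-D3(BJ)/def2-SVP, in electronic energy, the D3(BJ) dispersion term moves the barrier, counted from the minimum at the reactant end of the path, by 0.6 kcal/mol, which counts as about the same. As for the third level, in electronic energy in the gas phase, the change from B3LYP-D3(BJ)/def2-SVP to ωB97M-V/def2-TZVP//B3LYP-D3(BJ)/def2-SVP raises the barrier, counted from the minimum at the reactant end of the path, by 2.5 kcal/mol.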